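The bonds that have to break in `CO[C:2]1=[C:6](C2OCCO2)[CH2:1][N:9]=[N:7][CH2:4]1>>CO[C:2]([C:6](C1OCCO1)=[CH2:1])=[CH2:4].[N:9]#[N:7]` are C1-N9 and C4-N7, and no pair of atoms that stood apart in the reactant ends up newly bonded. So what are you looking at on the left? A six-membered ring of four carbons and two nitrogens. Walk round it: C2, C6, C1, N9, N7, C4, and back to C2. C2 carries the methoxy group. C6 carries the dioxolane ring, attached through the carbon that bears both of its oxygens. C2 and C6 share the carbon-carbon double bond of the six-membered ring, and N7 and N9 share the nitrogen-nitrogen double bond. C1 and C4 are the two methylene carbons, each tied to one nitrogen.

What leaves? The two nitrogens, as `[N:9]#[N:7]`, and N7-N9 rises to a triple bond. Take away C1-N9 and C4-N7 and what remains of the ring? An open chain of four carbons: C1, C6, C2, C4. Now look at how the bonds in that chain change. C1-C6 rises to a double bond, C2-C4 rises to a double bond, and C6-C2 drops to a single bond. The carbon product is therefore `[CH2:4]=[C:2](OC)[C:6](=[CH2:1])C1OCCO1`, with a methylene end at C1 and another at C4, and with the two substituents on the inner carbons C6 and C2. And the methoxy group and the dioxolane ring? They stay out of it: none of their bonds stands among those that change. One molecule enters this step and two leave it.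

How high is the barrier of this step?

Each number in a solvent rests on single points at the gas-phase geometries, in electronic energy at B3LYP-D3(BJ)/def2-SVP, and is set against the gas phase; the barrier is counted from the minimum at the reactant end of the path; up to 0.5 kcal/mol counts as about the same. The calculation finds a barrier of 10.2 kcal/mol in the gas phase. C1 and C4 are the two ends of the four-carbon chain in the product. With the conductor-like model, acetonitrile raises the barrier by 1.9 kcal/mol; toluene raises it by 1.1 kcal/mol. The ring as drawn holds both carbon-nitrogen bonds that break, C1-N9 and C4-N7. With SMD, acetonitrile raises the barrier by 2.7 kcal/mol; toluene raises it by 1.6 kcal/mol. C2 bears the methoxy oxygen, and C6 bears the dioxolane ring. Between the conductor-like model and SMD the barrier differs most for acetonitrile: by 0.8 kcal/mol, SMD's being the higher. By charge is meant the IAO charge. The labelled atoms are the four ring carbons C1, C2, C4 and C6 and the two ring nitrogens N7 and N9 as drawn: at them C1-N9 and C4-N7 break, C1-C6 and C2-C4 rise to double bonds, C6-C2 drops to a single bond, and N7-N9 rises to a triple bond. At the transition state the labelled atoms bear about as much charge, signs aside, as at the reactant end of the path. Take 100 steps computed alike whose labelled atoms bear about as much charge, signs aside, at the transition state: acetonitrile in the conductor-like model lowers the barrier in 51 of them, leaves it about the same in 33 and raises it in 16; this step is among the 16 with the higher barrier; in SMD acetonitrile raises this step's barrier.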